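`CC(=O)/[CH:8]=[N+:6](/C)[O-:7].C1CC1[C:9]#[CH:2]`

I start with what the drawing tells me, so take the nitrone first. C8 carries one hydrogen and an acetyl group, which puts a ketone right beside a reacting carbon. N6 carries a methyl group and is drawn with a positive charge, and O7, bonded to it, is drawn with a negative charge. The other molecule is an alkyne with a cyclopropyl group on C9 and a single hydrogen on the end carbon, C2. Written out, the step is `CC(=O)/[CH:8]=[N+:6](/C)[O-:7].C1CC1[C:9]#[CH:2]>>CC(=O)[C@@H:8]1[N:6](C)[O:7][CH:2]=[C:9]1C1CC1`. As drawn, from left to right, this step is a 1,3-dipolar cycloaddition of a nitrone to an alkyne.

Reading across the arrow, two bonds form: C8-C9 and O7-C2. C8-N6 is drawn double on the left and single on the right. C9-C2 is drawn triple on the left and double on the right. The charges on N6 and O7 are gone from the drawing of the product. That product has a five-membered ring with nitrogen and oxygen as neighbours in it, and the acetyl and cyclopropyl groups stand on adjacent ring carbons. C8 now has four different groups on it: hydrogen, the acetyl group, N6 and C9. Neither the ketone nor the cyclopropyl ring changes in the drawing. The drawing leaves open how high this step stands and where its top lies, and for that I turn to the calculation.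

For the numbers, unless something else is named, an energy here is an electronic energy at B3LYP-D3(BJ)/def2-SVP in the gas phase and a barrier is counted from the complex of the two partners. Also, charges are IAO charges and bond orders are Wiberg bond orders in the IAO basis.

The atoms to watch are C8 and C9, and O7 and C2. At 1% of the stretch of the path in which the bonds change, the electronic energy at B3LYP-D3(BJ)/def2-SVP in the gas phase is 7.1 kcal/mol above the complex of the two partners, with C8-C9 at 2.70 Å (bond order 0.05), O7-C2 at 2.44 Å (0.07).

Where does the transition state lie? The transition state is reached at 43% of the stretch of the path in which the bonds change.

How high is it? The calculation gives a 16.5 kcal/mol barrier in electronic energy above the complex of the two partners at B3LYP-D3(BJ)/def2-SVP in the gas phase. Beside it stands an 18.9 kcal/mol barrier in electronic energy above the complex of the two partners at ωB97M-V/def2-TZVP//B3LYP-D3(BJ)/def2-SVP in the gas phase.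

How far have the two forming bonds come at that point? The two forming bonds have made 33% of their change in bond order at the transition state, on average: by that measure (under 40% early, over 60% late) it is early; where it lies on the way, in per cent of the stretch, is another measure. The path runs in one stage.

Now look once more at C8-C9 and O7-C2. At 76% of the stretch of the path in which the bonds change, the electronic energy at B3LYP-D3(BJ)/def2-SVP in the gas phase is 3.7 kcal/mol below the complex of the two partners, with C8-C9 at 1.85 Å (bond order 0.74), O7-C2 at 1.65 Å (0.82).

In the calculation, the point at 76% of that stretch is not the path's end: its energy stands 34.6 kcal/mol above the minimum at the product end of the path. For the whole step, the calculation arrives at a reaction energy that comes to -38.3 kcal/mol in electronic energy between the minima at the two ends of the path at B3LYP-D3(BJ)/def2-SVP in the gas phase.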